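Student: When this nitrone meets the bromoalkyne, what does the ring closure look like along the way, and how high is the hill?

Tutor: Start with what the drawings show. The first partner is `c1ccc([N+:1](=[CH2:5])[O-:2])cc1`. Its nitrogen N1 carries a formal positive charge and a phenyl ring, it is doubly bonded to the methylene carbon C5, and it is singly bonded to O2, which carries the formal negative charge. The chain C5, N1, O2 is the three-atom unit that reacts. The other partner is `C[C:7]#[C:4]Br`, an alkyne in which C4 bears the bromine and C7 bears a methyl group.

Now the product, `C[C:7]1=[C:4](Br)[CH2:5][N:1](c2ccccc2)[O:2]1`. It holds a ring of five atoms made of O2, N1, C5, C4 and C7. To get there, two new bonds are needed. C5-C4 forms, which links the methylene carbon to the carbon with the bromine. O2-C7 forms, which links the oxygen to the carbon with the methyl group. Inside the partners, C5-N1 drops to a single bond, and the triple bond C4-C7 is drawn as a double bond in the product. The formal charges on N1 and O2 are gone in the product as drawn. At the transition state the reacting atoms form a ring of five atoms.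

That leaves the open questions. Is there any stop on the way? Where on the path does the transition state lie? How long are the two new contacts at the points we look at, and what does the energy do there?

Two conventions are needed for the walk. On energies, the level is B3LYP-D3(BJ)/def2-SVP in the gas phase and the energies are given in electronic energy, unless something else is named; a barrier is counted from the complex of the two partners. On bonding, by bond order is meant the Wiberg bond order in the IAO basis.

As for stops on the way, the path has a single stage.

Now walk from the reactant end. Keep your eye on the two gaps, carbon to carbon and oxygen to carbon, on the reactant side of the summit: 26% into the stretch of the path in which the bonds change, the electronic energy at B3LYP-D3(BJ)/def2-SVP in the gas phase stands at 12.6 kcal/mol above the complex of the two partners; C5-C4 is 2.34 Å long (bond order 0.20), O2-C7 is 2.35 Å long (0.16).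

Where is the summit itself? In the calculation, the transition state comes at 33% of the stretch of the path in which the bonds change, and judged by how far the bond changes have come, the transition state is early.

Next, look on the product side of the summit, again at the same two contacts and at the energy: 49% into the stretch of the path in which the bonds change, the electronic energy at B3LYP-D3(BJ)/def2-SVP in the gas phase stands at 9.2 kcal/mol above the complex of the two partners; C5-C4 is 1.97 Å long (bond order 0.57), O2-C7 is 2.13 Å long (0.39).

You can also ask of each new bond where it reaches its midpoint. For the carbon-carbon contact, C5-C4 is half changed at 46% of the stretch of the path in which the bonds change. For the oxygen-carbon contact, O2-C7 is half changed at 61% of that stretch.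

That leaves your question about the hill. The path we have walked has a 13.3 kcal/mol barrier in electronic energy above the complex of the two partners at B3LYP-D3(BJ)/def2-SVP in the gas phase. On the same geometries, the second method yields a 16.1 kcal/mol barrier in electronic energy above the complex of the two partners at ωB97M-V/def2-TZVP//B3LYP-D3(BJ)/def2-SVP in the gas phase.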